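On the left of `CO/[C:1](=[N:3]\C)[N-:9][N+:8]#[C:6]c1cccc([N+](=O)[O-])c1>>CO[c:1]1[n:3](C)[c:6](-c2cccc([N+](=O)[O-])c2)[n:8][n:9]1`, C6 stands at the end of the open chain and carries a phenyl ring with a nitro group in the meta position, while N3 carries a methyl group and its neighbour C1 carries a methoxy group. C6 is triply bonded to N8, which bears a formal positive charge. N9 bears a formal negative charge and links N8 to C1. On the right stands a five-membered ring of three nitrogen atoms and two carbon atoms.

The step drawn here, read from left to right, is a ring closure of an N-imidoyl nitrile imine to a 4H-1,2,4-triazole.

Which bonds have to change? One new bond forms, C6-N3, and it closes the ring. With the ring written in alternating bonds, C1-N3 drops to a single bond and N9-C1 rises to a double bond. C6-N8, triple on the left, is drawn double on the right.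

How high is the saddle point on the way between these two structures, and how much energy separates them? Here the level is B3LYP-D3(BJ)/def2-SVP in the gas phase, energies are told in electronic energy and a barrier is measured from the reactant at its lowest located minimum, save where something else is named. The saddle point and the minima on both sides were optimised at this level, and each further level here takes those structures as they stand. The calculation has a barrier of 5.4 kcal/mol in electronic energy above the reactant at its lowest located minimum at B3LYP-D3(BJ)/def2-SVP in the gas phase. For the two ends of the step it has a reaction energy that comes to -53.1 kcal/mol in electronic energy between the reactant and the product, each at its lowest located minimum at B3LYP-D3(BJ)/def2-SVP in the gas phase.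

What value does the barrier take at PBE0-D3(BJ)/def2-TZVP? On the same structures, the step shows a barrier of 5.7 kcal/mol in electronic energy above the reactant at its lowest located minimum at PBE0-D3(BJ)/def2-TZVP//B3LYP-D3(BJ)/def2-SVP in the gas phase. Its two ends come with a reaction energy that comes to -57.5 kcal/mol in electronic energy between the reactant and the product, each at its lowest located minimum at PBE0-D3(BJ)/def2-TZVP//B3LYP-D3(BJ)/def2-SVP in the gas phase. From B3LYP-D3(BJ)/def2-SVP to PBE0-D3(BJ)/def2-TZVP//B3LYP-D3(BJ)/def2-SVP the barrier, counted from the reactant at its lowest located minimum, moves by 0.3 kcal/mol: the two values count as about the same; both barriers are in electronic energy in the gas phase.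

Two levels remain, with one basis set in common and a different functional in each. What does the saddle point give at ωB97X-D/6-311+G(d,p)? Computed from the same structures, the step has a barrier of 5.4 kcal/mol in electronic energy above the reactant at its lowest located minimum at ωB97X-D/6-311+G(d,p)//B3LYP-D3(BJ)/def2-SVP in the gas phase. The two ends carry a reaction energy that comes to -59.7 kcal/mol in electronic energy between the reactant and the product, each at its lowest located minimum at ωB97X-D/6-311+G(d,p)//B3LYP-D3(BJ)/def2-SVP in the gas phase. From B3LYP-D3(BJ)/def2-SVP to ωB97X-D/6-311+G(d,p)//B3LYP-D3(BJ)/def2-SVP the barrier, counted from the reactant at its lowest located minimum, moves by 0.0 kcal/mol: the two values count as about the same; both barriers are in electronic energy in the gas phase.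

And at M06-2X/6-311+G(d,p), the last level on this saddle point? Here the calculation yields a barrier of 6.6 kcal/mol in electronic energy above the reactant at its lowest located minimum at M06-2X/6-311+G(d,p)//B3LYP-D3(BJ)/def2-SVP in the gas phase. For the ends of the step there is a reaction energy that comes to -58.3 kcal/mol in electronic energy between the reactant and the product, each at its lowest located minimum at M06-2X/6-311+G(d,p)//B3LYP-D3(BJ)/def2-SVP in the gas phase. From B3LYP-D3(BJ)/def2-SVP to M06-2X/6-311+G(d,p)//B3LYP-D3(BJ)/def2-SVP the barrier, counted from the reactant at its lowest located minimum, rises by 1.2 kcal/mol; both barriers are in electronic energy in the gas phase.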